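`Clc1ccccc1[C:8]#[N+:5][O-:6].CO[C:4]#[CH:2]>>CO[c:4]1[c:8](-c2ccccc2Cl)[n:5][o:6][cH:2]1`

`CC(C)[C:8]#[N+:5][O-:6].CO[C:4]#[CH:2]>>CO[c:4]1[c:8](C(C)C)[n:5][o:6][cH:2]1`

Each of the two reactions drawn here, read from left to right, is a 1,3-dipolar cycloaddition of a nitrile oxide to an alkyne.

Start with what stays the same. The 2-chlorophenyl member and the isopropyl member use one alkyne, methoxyacetylene: a triple bond between C4 and C2, with a methoxy group on C4 and a hydrogen on C2. Both also have the same reactive unit on the other partner, the nitrile oxide: C8 triple-bonded to a positively charged N5, which carries a negatively charged O6. Both reactions make the same two new bonds: C8-C4 forms and O6-C2 forms. No bond is drawn as breaking. C8-N5 and C4-C2 are drawn triple in the reactants and double in the product. The one group that changes sits on C8, an atom that gains a bond. In the 2-chlorophenyl member, C8 carries a benzene ring through one ring carbon, with chlorine on the neighbouring ring carbon. In the isopropyl member, C8 carries the central carbon of an isopropyl group, which holds two methyl groups. Each product is an isoxazole, a five-membered ring of O6, N5, C8, C4 and C2, with the methoxy group on C4, the hydrogen on C2 and the varied group on C8.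

Both members' barriers are counted from the separated molecules; all barriers here are electronic energies in the gas phase; no lower barrier is named where the two lie within 1.0 kcal/mol; the geometries come from B3LYP-D3(BJ)/def2-SVP for both levels. At B3LYP-D3(BJ)/def2-SVP the calculation gives 11.8 kcal/mol for the 2-chlorophenyl member and 9.8 kcal/mol for the isopropyl member; the isopropyl member's is the lower by 2.0 kcal/mol. At B3LYP-D3(BJ)/def2-TZVP one finds a barrier of 14.8 kcal/mol for the 2-chlorophenyl member and of 13.1 kcal/mol for the isopropyl member: the isopropyl member has the lower barrier, by 1.7 kcal/mol. The change from B3LYP-D3(BJ)/def2-SVP to B3LYP-D3(BJ)/def2-TZVP moves the 2-chlorophenyl member's barrier by +3.0 kcal/mol and the isopropyl member's by +3.3 kcal/mol; the isopropyl member's barrier less the 2-chlorophenyl member's makes a gap of -2.0 kcal/mol before the change and of -1.7 kcal/mol after, a move of 0.3 kcal/mol. Among 182 counted pairs that 139 reactions of the class form, a barrier's move has a median size of 2.6 kcal/mol, a gap's move one of 0.3 kcal/mol, and eight of ten gaps move by no more than 0.8 kcal/mol; 99 of the pairs have a gap that is called at B3LYP-D3(BJ)/def2-SVP: at B3LYP-D3(BJ)/def2-TZVP the order is kept in 88 of these, turned round in none and too close to call in 11; this pair is among those counted. When a further pair of the class is taken up, take the gap at B3LYP-D3(BJ)/def2-SVP as the estimate of the gap at B3LYP-D3(BJ)/def2-TZVP, usually to within 0.8 kcal/mol; against a gap's 0.3 kcal/mol, a barrier's own median move is 2.6 kcal/mol: twice as much or more; how true either level is lies outside these numbers. For this pair the gap's move is 0.3 kcal/mol: within the 0.8 kcal/mol that covers eight cases of ten; the isopropyl member has the lower barrier at B3LYP-D3(BJ)/def2-SVP and at B3LYP-D3(BJ)/def2-TZVP alike: the order holds.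

How often such an estimate holds was counted on some computed cases of the class; for further cases it may hold less often.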